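Read the drawing of the first member: `CO[c:1]1o[cH:6][cH:9][cH:7]1.c1coc(C[CH:4]=[O:2])c1>>CO[C@:1]12O[C@H:6]([CH:9]=[CH:7]1)[O:2][C@@H:4]2Cc1ccco1`. On the left stands `CO[c:1]1o[cH:6][cH:9][cH:7]1`, a furan ring whose C1 carries a methoxy group and is bonded to the ring oxygen. C6 stands on the other side of that oxygen and bears a hydrogen. The second molecule is an aldehyde, with C4 double-bonded to O2. Two bonds form, C1-C4 and C6-O2. C7-C9 rises to a double bond, while C1-C7, C9-C6 and C4-O2 each drop to a single bond. The furan oxygen ends as a bridge between C1 and C6.

What differs between the two members? The aldehyde of the 2-furyl member is `[O:2]=[CH:4]Cc1ccco1`, that of the methoxymethyl member is `COCC[CH:4]=[O:2]`, and the methoxyfuran is common to both. C4 carries a methylene group in each. The change sits on that methylene, next to a reacting atom: a 2-furyl ring in one member, a methoxymethyl group in the other.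

What should that change do to the barrier? The forecaster reasoned that the barrier would answer to the electrophilicity of the carbonyl and to contacts of the substituent with the diene. It reasoned that the 2-furyl group would withdraw slightly more by induction. The forecaster pictured the pendant furan ring lying against the diene in the endo arrangement. It thought that this contact would stabilise the transition state relative to the separated molecules. The flexible ether chain should offer only weaker contacts. The forecaster expected the 2-furyl member to have the lower barrier. It guessed the width of that gap as well.

Unless something else is named, an energy here is an electronic energy at ωB97M-V/def2-TZVP on geometries from B3LYP-D3(BJ)/def2-SVP in the gas phase and a barrier is counted from the separated molecules. On the order of the two members, the blind forecast that the 2-furyl member would have the lower barrier holds: the barrier in electronic energy above the separated molecules at ωB97M-V/def2-TZVP//B3LYP-D3(BJ)/def2-SVP in the gas phase for the methoxymethyl member, 24.7 kcal/mol, is higher than that for the 2-furyl member, 22.7 kcal/mol. As to the width, the blind forecast of 1.5 kcal/mol for the gap by which the 2-furyl member would lie below the other, both barriers taken in electronic energy above the separated molecules at ωB97M-V/def2-TZVP//B3LYP-D3(BJ)/def2-SVP in the gas phase, came out 0.5 kcal/mol too small, which counts as a hit. In the calculation, the barrier in electronic energy above the separated molecules at ωB97M-V/def2-TZVP//B3LYP-D3(BJ)/def2-SVP in the gas phase of the methoxymethyl member lies 2.0 kcal/mol above that of the 2-furyl member.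

What do the two transition states look like? The changed group stands next to C4, and C4 is one end of C1-C4. The next bond to ask about is C1-C4, then C6-O2. The bond orders are of Wiberg's kind, in the IAO basis, at B3LYP-D3(BJ)/def2-SVP. At the transition state of the 2-furyl member, C1-C4 is further along than C6-O2. Set side by side, the two members are about the same in the mean share of their change in bond order that the two forming bonds have made, the share of its change in bond order that C1-C4 has made, the share of its change in bond order that C6-O2 has made and the synchronicity, all at the transition state. On the position along the path, the transition state is central in both members.

Where does the step end? Each product holds C1-C4 and C6-O2 as new bonds, with the furan oxygen as its bridge. The reaction energy in electronic energy between the separate, relaxed molecules of the two sides at ωB97M-V/def2-TZVP//B3LYP-D3(BJ)/def2-SVP in the gas phase for the 2-furyl member, -3.5 kcal/mol, is lower than that for the methoxymethyl member, -1.4 kcal/mol.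

One question remains: how do the two barriers look with the method that supplied the geometries? The barrier in electronic energy above the separated molecules at B3LYP-D3(BJ)/def2-SVP in the gas phase for the methoxymethyl member, 21.9 kcal/mol, is higher than that for the 2-furyl member, 20.6 kcal/mol.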